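`C[C:9](=[O:3])[SiH2:6]c1ccccc1F`

The bonds at issue are Si6-O3, Si6-C9 and C9-O3, and the reaction that involves them is drawn as `C[C:9](=[O:3])[SiH2:6]c1ccccc1F>>C[C:9][O:3][SiH2:6]c1ccccc1F`. The step drawn here, read from left to right, is a 1,2-shift of silicon from carbon to oxygen in an acylsilane.

The reactant `C[C:9](=[O:3])[SiH2:6]c1ccccc1F` is an acylsilane. C9 is a carbonyl carbon with three neighbours: a methyl group, O3 by a double bond and Si6 by a single bond. O3 carries nothing beyond C9 in this structure. Si6 has four neighbours: C9, two hydrogens and one carbon of a benzene ring. The ring has six carbons and one fluorine substituent. The fluorine stands on the ring carbon next to the one that carries silicon, three bonds from Si6, and the group on Si6 is therefore an ortho-fluorophenyl group.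

The product `C[C:9][O:3][SiH2:6]c1ccccc1F` is an isomer of the reactant, with silicon on oxygen. C9 now has two neighbours, the methyl group and O3, and is drawn as a carbene carbon bearing no hydrogen. O3 is the bridge between C9 and Si6. Si6 again has four neighbours: O3, the same two hydrogens and the same ring carbon. No formal charge is drawn on any atom of either structure.

Three changes separate the two drawings. Si6-O3 forms. Si6-C9 breaks. C9-O3 drops to a single bond. So one bond forms, one breaks and one changes its order, and all three changes fall on the same three atoms, Si6, C9 and O3. The drawings give connectivity alone and say nothing of the route between the two ends. Everything outside those three atoms stays as it is drawn: the benzene ring keeps its fluorine, and the methyl group stays on C9. The group that travels with Si6 is the ortho-fluorophenyl group with both hydrogens, and the one substituent that C9 retains from start to end is the methyl group.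

A bond's progress is the share made of its change in Wiberg bond order from end to end of the path; the energies, electronic, in the gas phase, at B3LYP-D3(BJ)/def2-SVP, count from the minimum at the reactant end of the path. The barrier comes to 37.3 kcal/mol, the reaction energy to +33.9 kcal/mol. The saddle point in numbers: Si6-O3 1.82 Å (bond order 0.47) and Si6-C9 2.08 Å (bond order 0.44). There the two forming and breaking bonds have come 60% of their way on the mean; in its class, 50 steps computed alike, the median is 56% and eight of ten lie between 50% and 62%: this step lies inside that span. Up to a reaction energy of +32.5 kcal/mol, their median, these steps make up the less uphill half, with saddle points at a median of 51%; the other half at 58%: in this class the bonds have come less far at the saddle points of the less uphill steps; this step is of the more uphill half. Its class beside two others computed alike, in the order of their median reaction energies; each gives that median and the median of how far the bonds have come at the saddle points: 59 steps of the kind a 1,3-dipolar cycloaddition of a nitrile oxide to a nitrile: -52.5 kcal/mol, 21%; 35 steps of the kind a 1,3-dipolar cycloaddition of a nitrile oxide to an imine: -33.2 kcal/mol, 24%; this step's own class, 50 steps: +32.5 kcal/mol, 56%. Eight of ten or more of the steps of this step's class keep within 6 points of its median; allow for as much on a next step of the class; less far the less uphill that next step is. With the geometries unchanged, a better level, ωB97M-V/def2-TZVP, gives this step a barrier of 29.5 kcal/mol and a reaction energy of +27.1 kcal/mol. At ωB97M-V/def2-TZVP the median reaction energy for this step's class would be about +26 kcal/mol in place of +32.5 kcal/mol.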